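`CC(C)(C)/[N:6]=[CH:5]/[CH:9]=[CH:2]\[O:3][C:4](C)=O`

The acetyl group sits on O3, O3 sits on C2, and C2 is joined through C9 to the imine carbon C5, whose nitrogen N6 carries a tert-butyl group: `CC(C)(C)/[N:6]=[CH:5]/[CH:9]=[CH:2]\[O:3][C:4](C)=O>>CC(C)(C)[N:6]([C:4](C)=O)/[CH:5]=[CH:9]\[CH:2]=[O:3]`. As drawn, from left to right, this step is a 1,5-shift of an acyl group from oxygen to nitrogen. As drawn, N6-C4 forms and O3-C4 breaks. C5-C9 rises to a double bond, and C2-O3 rises to a double bond. N6-C5 drops to a single bond, and C9-C2 drops to a single bond.

The forecaster pictured N6 attacking the carbonyl carbon C4 while O3-C4 stretched. It reasoned that the barrier would be raised by three costs: an imine lone pair as the attacker, a tert-butyl group in the path of C4 and a chain twisted out of conjugation. The forecaster expected the amide carbon-nitrogen bond to be stronger than the enol ester carbon-oxygen bond. It expected a carbon-oxygen double bond at C2 to be a gain over the carbon-nitrogen double bond at N6. It thought that conjugation from N6 through C5 and C9 into the aldehyde would add stabilization. It expected the tert-butyl and acetyl groups on N6 to cost energy. It concluded that the product would lie below the reactant.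

For the numbers that follow, barriers are counted from the reactant at its lowest located minimum; unless something else is named they are given in electronic energy, in the gas phase, at ωB97M-V/def2-TZVP//B3LYP-D3(BJ)/def2-SVP. The climb to the saddle point is a barrier in electronic energy above the reactant at its lowest located minimum at ωB97M-V/def2-TZVP//B3LYP-D3(BJ)/def2-SVP in the gas phase that comes to 17.1 kcal/mol. The blind forecast of 27.0 kcal/mol for the barrier in electronic energy above the reactant at its lowest located minimum at ωB97M-V/def2-TZVP//B3LYP-D3(BJ)/def2-SVP in the gas phase lies 9.9 kcal/mol over the calculated value.

Zero-point energy is the vibrational energy that a molecule keeps even at its lowest vibrational level. Counting it gives a barrier in electronic energy with zero-point energy above the reactant at its lowest located minimum at ωB97M-V/def2-TZVP//B3LYP-D3(BJ)/def2-SVP in the gas phase that comes to 17.5 kcal/mol. Going from electronic energy to electronic energy with zero-point energy at B3LYP-D3(BJ)/def2-SVP in the gas phase moves the barrier, counted from the reactant at its lowest located minimum, by 0.4 kcal/mol, which counts as about the same. The next term brings a barrier in enthalpy above the reactant at its lowest located minimum at ωB97M-V/def2-TZVP//B3LYP-D3(BJ)/def2-SVP in the gas phase that comes to 16.4 kcal/mol. Going from electronic energy to enthalpy at B3LYP-D3(BJ)/def2-SVP in the gas phase moves the barrier, counted from the reactant at its lowest located minimum, by 0.7 kcal/mol, which counts as about the same. The harmonic treatment then yields a barrier in free energy (harmonic, 1 atm) above the reactant at its lowest located minimum at ωB97M-V/def2-TZVP//B3LYP-D3(BJ)/def2-SVP in the gas phase that comes to 20.6 kcal/mol. Going from electronic energy to free energy (harmonic, 1 atm) at B3LYP-D3(BJ)/def2-SVP in the gas phase raises the barrier, counted from the reactant at its lowest located minimum, by 3.5 kcal/mol. Treating the low modes after Grimme yields a barrier in free energy (low modes after Grimme, 1 atm) above the reactant at its lowest located minimum at ωB97M-V/def2-TZVP//B3LYP-D3(BJ)/def2-SVP in the gas phase that comes to 19.5 kcal/mol. Going from electronic energy to free energy (low modes after Grimme, 1 atm) at B3LYP-D3(BJ)/def2-SVP in the gas phase raises the barrier, counted from the reactant at its lowest located minimum, by 2.4 kcal/mol. With the standard state changed, the harmonic treatment has a barrier in free energy (harmonic, 1 M) above the reactant at its lowest located minimum at ωB97M-V/def2-TZVP//B3LYP-D3(BJ)/def2-SVP in the gas phase that comes to 20.6 kcal/mol. The treatment of the low modes has a barrier in free energy (low modes after Grimme, 1 M) above the reactant at its lowest located minimum at ωB97M-V/def2-TZVP//B3LYP-D3(BJ)/def2-SVP in the gas phase that comes to 19.5 kcal/mol.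

The minimum at the reactant end of the path is a starting point of its own. Counted from there, the calculation has a barrier in electronic energy above the minimum at the reactant end of the path at ωB97M-V/def2-TZVP//B3LYP-D3(BJ)/def2-SVP in the gas phase that comes to 9.7 kcal/mol.

The path ends with a -6.2 kcal/mol reaction energy in electronic energy between the minima at the two ends of the path at ωB97M-V/def2-TZVP//B3LYP-D3(BJ)/def2-SVP in the gas phase. Its two ends also carry a -8.3 kcal/mol reaction energy in electronic energy between the minima at the two ends of the path at B3LYP-D3(BJ)/def2-SVP in the gas phase. The two sides show a 1.2 kcal/mol reaction energy in electronic energy between the separate, relaxed molecules of the two sides at ωB97M-V/def2-TZVP//B3LYP-D3(BJ)/def2-SVP in the gas phase. The blind forecast of -12.0 kcal/mol for the reaction energy in electronic energy between the separate, relaxed molecules of the two sides at ωB97M-V/def2-TZVP//B3LYP-D3(BJ)/def2-SVP in the gas phase lies 13.2 kcal/mol under the calculated value.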